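For the step `C[S:6]CC1OCCO1.C=CC[CH2:7][Cl:5]>>C=CC[CH2:7][S@@+:6](C)CC1OCCO1.[Cl-:5]`, how high is the barrier, how long are the two changing bonds at the transition state, and where on the path does that transition state stand?

On seeing the structures the forecaster pictured sulfur approaching C7 from the side opposite Cl5. As drawn, from left to right, this step is a bimolecular alkylation of a sulfide by an alkyl halide to a sulfonium salt. Partner A is `C[S:6]CC1OCCO1`, which bears S6, and partner B is `C=CC[CH2:7][Cl:5]`, which bears Cl5 and C7. Read off the drawing, C7 is the methylene end of a chain of four carbons and carries Cl5, while the double bond stands at the other end of that chain. S6 carries a methyl group and a methylene group. That methylene group is attached to a five-membered ring holding two oxygen atoms. The step joins a neutral sulfide and a neutral chloride, and it ends in a sulfonium cation and a chloride anion. S6-C7 forms and C7-Cl5 breaks.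

The forecaster judged the double bond too remote to give C7 any conjugative help. It inferred that C7 would react like an unactivated primary chloride. The forecaster argued that the ring oxygens would slightly dampen the sulfur by induction, yet that the sulfur would stay soft and polarizable. It thought the sulfur well suited to attacking C7. The forecaster reasoned that chloride would be a poor leaving group, and it concluded that this departure would weigh on the barrier. The forecaster expected C7-Cl5 to be stretched at the transition state, and it expected S6-C7 to be developing there. The forecaster concluded that the transition state would be central.

The calculation now answers these points one at a time, beginning with the geometry. The path has a single stage. The bond that breaks starts the path with a C7-Cl5 distance of 1.84 Å at the reactant end of the path. The optimised saddle point has a C7-Cl5 distance of 2.42 Å at the transition state; the forecast of 2.35 Å for C7-Cl5 is 0.07 Å shorter than the calculated value and counts as a hit. The new bond ends the path with an S6-C7 distance of 1.84 Å at the product end of the path. The same structure has an S6-C7 distance of 2.54 Å at the transition state; the forecast of 2.45 Å for S6-C7 is 0.09 Å shorter than the calculated value and counts as a hit.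

With both lengths placed, the next question concerns bonding at the saddle point. By bond order is meant the Wiberg bond order in the IAO basis, by charge the IAO charge, at B3LYP-D3(BJ)/ma-def2-SVP (with p functions on hydrogen). How far have the two bonds come there? The structure carries S6-C7 with a bond order of 0.36 at the transition state and C7-Cl5 with a bond order of 0.42. On the path from one end to the other, S6-C7 has covered 38% of the way to its product bond order, and C7-Cl5 has covered 56% of the way to its product bond order. On average the two forming and breaking bonds stand at 47% of their change in bond order, alongside a synchronicity of 0.80 at the transition state. On where the saddle point stands, the blind forecast that the transition state would be central holds: the transition state is central.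

Charge is the next thing to read. S6 carries a charge of 0.04 e on S6 at the reactant end of the path and then a charge of 0.25 e on S6 at the transition state. Cl5 carries a charge of -0.18 e on Cl5 at the reactant end of the path and then a charge of -0.67 e on Cl5 at the transition state. Between the partners, partner A has given up 0.29 e of charge at the transition state, and partner B has taken up 0.29 e of charge at the transition state. The frontier orbitals are a further view of the two partners. Partner A has the HOMO of partner A at -6.3 eV at B3LYP-D3(BJ)/ma-def2-SVP (with p functions on hydrogen) and the LUMO of partner A at 0.3 eV at B3LYP-D3(BJ)/ma-def2-SVP (with p functions on hydrogen). Partner B has the HOMO of partner B at -7.4 eV at B3LYP-D3(BJ)/ma-def2-SVP (with p functions on hydrogen) and the LUMO of partner B at -0.3 eV at B3LYP-D3(BJ)/ma-def2-SVP (with p functions on hydrogen). The gap from the HOMO of partner B to the LUMO of partner A at B3LYP-D3(BJ)/ma-def2-SVP (with p functions on hydrogen), 7.7 eV, is larger than the gap from the HOMO of partner A to the LUMO of partner B at B3LYP-D3(BJ)/ma-def2-SVP (with p functions on hydrogen), 6.1 eV.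

What remains is the energy of the climb. Energies are given in enthalpy at ωB97M-V/def2-TZVP//B3LYP-D3(BJ)/ma-def2-SVP (with p functions on hydrogen) in a conductor-like polarizable continuum model of acetonitrile, unless something else is named, and a barrier is counted from the complex of the two partners; the geometries were optimised in that medium too. Each partner pays for reaching its transition-state shape, and the electronic distortion energy of partner B at B3LYP-D3(BJ)/ma-def2-SVP (with p functions on hydrogen) in a conductor-like polarizable continuum model of acetonitrile, 25.9 kcal/mol, is larger than that of partner A, 0.4 kcal/mol. Set against that cost stands an electronic interaction energy of -12.1 kcal/mol between the two distorted partners at the transition state at B3LYP-D3(BJ)/ma-def2-SVP (with p functions on hydrogen) in a conductor-like polarizable continuum model of acetonitrile. For the surrounding medium, going from the gas phase to a conductor-like polarizable continuum model of acetonitrile at B3LYP-D3(BJ)/ma-def2-SVP (with p functions on hydrogen), both on the geometries optimised in a conductor-like polarizable continuum model of acetonitrile, in electronic energy, lowers the barrier, counted from the separated molecules, by 8.8 kcal/mol. Between the two ends of the path the calculation has a -3.3 kcal/mol reaction energy in enthalpy between the minima at the two ends of the path at ωB97M-V/def2-TZVP//B3LYP-D3(BJ)/ma-def2-SVP (with p functions on hydrogen) in a conductor-like polarizable continuum model of acetonitrile. The barrier itself is the final question: the barrier in enthalpy above the complex of the two partners in a conductor-like polarizable continuum model of acetonitrile, always with the saddle point and the minima on both sides as optimised at B3LYP-D3(BJ)/ma-def2-SVP (with p functions on hydrogen), comes to 16.5 kcal/mol at B3LYP-D3(BJ)/ma-def2-SVP (with p functions on hydrogen), 18.1 kcal/mol at B3LYP-D3(BJ)/def2-TZVP, 21.5 kcal/mol at PBE0-D3(BJ)/def2-TZVP, 25.0 kcal/mol at ωB97X-D/def2-TZVP and 24.1 kcal/mol at ωB97M-V/def2-TZVP. The blind forecast of 25.0 kcal/mol for the barrier in enthalpy above the complex of the two partners at ωB97M-V/def2-TZVP//B3LYP-D3(BJ)/ma-def2-SVP (with p functions on hydrogen) in a conductor-like polarizable continuum model of acetonitrile lies 0.9 kcal/mol over the calculated value and counts as a hit.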